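How high is the barrier of this step, when one saddle point seems to carry so many numbers?

Let us begin with the drawing: `C/[C:3](c1cccc([N+](=O)[O-])c1)=[S+:7]\[O-:9].CC(=O)[C:5]#[CH:1]>>CC(=O)[C:5]1=[CH:1][O:9][S:7][C@@:3]1(C)c1cccc([N+](=O)[O-])c1`. C3 carries a methyl group and a meta-nitrophenyl ring, and it is double-bonded to S7, which carries O9. C5 carries the acetyl group and is triple-bonded to C1, the terminal carbon with its hydrogen. As drawn, from left to right, this step is a 1,3-dipolar cycloaddition of a sulfine (a thiocarbonyl oxide) to an alkyne. Two bonds form, C3-C5 and O9-C1. C3-S7 drops to a single bond, and C1-C5 drops to a double bond. The product holds a ring of five atoms.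

From these structures one would expect the dipole to be only moderately reactive and the alkyne to be a stiff partner. The forecaster reasoned that the nitrophenyl group should temper the nucleophilic character of C3 and raise the barrier. It argued that joining a quaternary carbon to a substituted alkyne carbon would add a further cost. For the reaction energy, the forecaster expected two strong new bonds to replace the alkyne pi bond and the weak carbon-sulfur pi bond, and it reasoned that the step should run clearly downhill despite the cost of the sulfur ring.

Now we need a convention. Unless something else is named, an energy here is an electronic energy at ωB97M-V/def2-TZVP on geometries from B3LYP-D3(BJ)/def2-SVP in the gas phase, and a barrier is counted from the separated molecules. The calculation gives this step a barrier in electronic energy above the separated molecules at ωB97M-V/def2-TZVP//B3LYP-D3(BJ)/def2-SVP in the gas phase that comes to 15.6 kcal/mol. The blind forecast of 23.0 kcal/mol for the barrier in electronic energy above the separated molecules at ωB97M-V/def2-TZVP//B3LYP-D3(BJ)/def2-SVP in the gas phase lies 7.4 kcal/mol over the calculated value.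

That is one number of several, so let us walk through the kinds of energy. Next comes a barrier in electronic energy with zero-point energy above the separated molecules at ωB97M-V/def2-TZVP//B3LYP-D3(BJ)/def2-SVP in the gas phase that comes to 16.8 kcal/mol. Enthalpy brings a barrier in enthalpy above the separated molecules at ωB97M-V/def2-TZVP//B3LYP-D3(BJ)/def2-SVP in the gas phase that comes to 16.2 kcal/mol. The free energy then stands as a barrier in free energy (harmonic, 1 atm) above the separated molecules at ωB97M-V/def2-TZVP//B3LYP-D3(BJ)/def2-SVP in the gas phase that comes to 29.8 kcal/mol.

The treatment of low modes after Grimme gives each vibration an entropy between that of a harmonic oscillator and that of a free rotor, closer to the rotor the softer the vibration, while zero-point energy and enthalpy stay harmonic. With that treatment we reach a barrier in free energy (low modes after Grimme, 1 atm) above the separated molecules at ωB97M-V/def2-TZVP//B3LYP-D3(BJ)/def2-SVP in the gas phase that comes to 31.0 kcal/mol.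

The standard state is one further choice. Under the other standard state the harmonic treatment offers a barrier in free energy (harmonic, 1 M) above the separated molecules at ωB97M-V/def2-TZVP//B3LYP-D3(BJ)/def2-SVP in the gas phase that comes to 27.9 kcal/mol. The treatment after Grimme offers a barrier in free energy (low modes after Grimme, 1 M) above the separated molecules at ωB97M-V/def2-TZVP//B3LYP-D3(BJ)/def2-SVP in the gas phase that comes to 29.1 kcal/mol.

Every barrier so far starts from the separated molecules. The partners can also meet first, and that meeting gives a second zero. From this second zero the climb is a barrier in electronic energy above the complex of the two partners at ωB97M-V/def2-TZVP//B3LYP-D3(BJ)/def2-SVP in the gas phase that comes to 24.0 kcal/mol. With low modes treated after Grimme, the calculation has a barrier in free energy (low modes after Grimme, 1 M) above the complex of the two partners at ωB97M-V/def2-TZVP//B3LYP-D3(BJ)/def2-SVP in the gas phase that comes to 25.6 kcal/mol.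

How far apart do the two zeros lie? Counted from the complex of the two partners the barrier in electronic energy at B3LYP-D3(BJ)/def2-SVP in the gas phase is 12.1 kcal/mol higher than counted from the separated molecules. Keep basis-set superposition in mind: with a double-zeta basis, partners that sit close use each other's basis functions, so the complex and the saddle point both come out a few kcal/mol too low relative to the separated molecules.

Where does the step lead? The step has a reaction energy in electronic energy between the minima at the two ends of the path at ωB97M-V/def2-TZVP//B3LYP-D3(BJ)/def2-SVP in the gas phase that comes to -47.0 kcal/mol. Its ends also show a reaction energy in electronic energy between the minima at the two ends of the path at B3LYP-D3(BJ)/def2-SVP in the gas phase that comes to -54.1 kcal/mol. Its two sides show a reaction energy in electronic energy between the separate, relaxed molecules of the two sides at ωB97M-V/def2-TZVP//B3LYP-D3(BJ)/def2-SVP in the gas phase that comes to -55.4 kcal/mol. The blind forecast of -36.0 kcal/mol for the reaction energy in electronic energy between the separate, relaxed molecules of the two sides at ωB97M-V/def2-TZVP//B3LYP-D3(BJ)/def2-SVP in the gas phase lies 19.4 kcal/mol over the calculated value.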